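Notes to self on one hydrogen move. Start with what sits where in `CO/C=C/[CH:1]=[CH:8]\[CH:2]=[C:3](\Cl)[CH3:9]`: C3 carries the chlorine and the methyl carbon C9, and C1 is bonded to the vinyl unit that bears the methoxy group. The whole step as drawn is `CO/C=C/[CH:1]=[CH:8]\[CH:2]=[C:3](\Cl)[CH3:9]>>CO/C=C/[CH2:1]/[CH:8]=[CH:2]\[C:3](Cl)=[CH2:9]`. H9-C9 breaks and H9-C1 forms. Along the chain, C9-C3 rises to a double bond, C3-C2 drops to a single bond, C2-C8 rises to a double bond and C8-C1 drops to a single bond. The step drawn here, read from left to right, is a [1,5]-sigmatropic hydrogen shift.

From these structures one would expect conjugation to govern the energy of the two sides. The forecaster reasoned that a saturated C1 would cut the conjugated chain in two. It reasoned that the product would also trade a trisubstituted internal double bond for a less stabilized terminal methylene. Both effects should push the step clearly uphill. For the barrier, the forecaster mistook the C9 methyl, which is allylic, for an unactivated one, and so reasoned that a strong carbon-hydrogen bond would have to be partly broken. It expected part of the conjugation loss to be paid already in the transition state, and that payment should raise the barrier relative to a thermoneutral shift. The methoxy group and the chlorine were expected to have only a mild influence on the migrating hydrogen.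

Now the height of the saddle point. What follows is electronic energy at ωB97M-V/def2-TZVP on geometries from B3LYP-D3(BJ)/def2-SVP in the gas phase wherever nothing else is named, with each barrier counted from the reactant at its lowest located minimum. The calculation arrives at a 45.9 kcal/mol barrier in electronic energy above the reactant at its lowest located minimum at ωB97M-V/def2-TZVP//B3LYP-D3(BJ)/def2-SVP in the gas phase. The blind forecast of 38.0 kcal/mol for the barrier in electronic energy above the reactant at its lowest located minimum at ωB97M-V/def2-TZVP//B3LYP-D3(BJ)/def2-SVP in the gas phase came out 7.9 kcal/mol too low.

Where does the count start? The minimum at the reactant end of the path is a starting point of its own. The saddle point then shows a 40.5 kcal/mol barrier in electronic energy above the minimum at the reactant end of the path at ωB97M-V/def2-TZVP//B3LYP-D3(BJ)/def2-SVP in the gas phase.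

Next, the same geometries at other levels. The barrier in electronic energy above the reactant at its lowest located minimum in the gas phase, always with the saddle point and the minima on both sides as optimised at B3LYP-D3(BJ)/def2-SVP, comes to 44.5 kcal/mol at B3LYP-D3(BJ)/def2-SVP, 45.7 kcal/mol at B3LYP-D3(BJ)/def2-TZVP, 45.8 kcal/mol at M06-2X/6-31G(d), 46.7 kcal/mol at M06-2X/def2-TZVP and 45.9 kcal/mol at ωB97M-V/def2-TZVP. Set against the geometry's own level, in electronic energy in the gas phase, the change from B3LYP-D3(BJ)/def2-SVP to B3LYP-D3(BJ)/def2-TZVP//B3LYP-D3(BJ)/def2-SVP raises the barrier, counted from the reactant at its lowest located minimum, by 1.2 kcal/mol. The other functional comes next. In electronic energy in the gas phase, the change from B3LYP-D3(BJ)/def2-SVP to M06-2X/6-31G(d)//B3LYP-D3(BJ)/def2-SVP raises the barrier, counted from the reactant at its lowest located minimum, by 1.3 kcal/mol. In electronic energy in the gas phase, the change from B3LYP-D3(BJ)/def2-SVP to M06-2X/def2-TZVP//B3LYP-D3(BJ)/def2-SVP raises the barrier, counted from the reactant at its lowest located minimum, by 2.2 kcal/mol.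

That leaves where the step leads. The path ends show a reaction energy in electronic energy between the minima at the two ends of the path at B3LYP-D3(BJ)/def2-SVP in the gas phase that comes to 6.6 kcal/mol. Beside it stands a reaction energy in electronic energy between the minima at the two ends of the path at ωB97M-V/def2-TZVP//B3LYP-D3(BJ)/def2-SVP in the gas phase that comes to 3.9 kcal/mol. The calculation also has a reaction energy in electronic energy between the separate, relaxed molecules of the two sides at ωB97M-V/def2-TZVP//B3LYP-D3(BJ)/def2-SVP in the gas phase that comes to 10.7 kcal/mol. The blind forecast of 8.0 kcal/mol for the reaction energy in electronic energy between the separate, relaxed molecules of the two sides at ωB97M-V/def2-TZVP//B3LYP-D3(BJ)/def2-SVP in the gas phase came out 2.7 kcal/mol too low.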